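Groups on the reacting atoms come first, straight off the drawing of the step: `C[N-:3][N+:2]#[C:5]C(F)(F)F.N#C/[CH:8]=[CH:6]\C#N>>C[N:3]1[N:2]=[C:5](C(F)(F)F)[C@@H:8](C#N)[C@H:6]1C#N`. On the left stands `C[N-:3][N+:2]#[C:5]C(F)(F)F`. N3 carries a methyl group and the formal negative charge. Its neighbour N2 carries the formal positive charge and has no substituent of its own: its two bonds run to N3 and C5. C5 carries a trifluoromethyl group and is triple-bonded to N2. So the chain N3, N2, C5 has a group at each end and none in the middle: methyl on the nitrogen end, trifluoromethyl on the carbon end. The other molecule, `N#C/[CH:8]=[CH:6]\C#N`, is symmetric as drawn. C8 and C6 share a double bond, each of them carries one cyano group and one hydrogen, and the two cyano groups are drawn cis.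

As drawn, from left to right, this step is a 1,3-dipolar cycloaddition of a nitrile imine to an alkene.

Now the bonds, read from the labels. C5-C8 forms, and it joins the carbon with the trifluoromethyl group to one of the cyano-bearing carbons. N3-C6 forms, and it joins the nitrogen with the methyl group to the other cyano-bearing carbon. Those are the two new bonds, and nothing breaks as drawn: every atom of both molecules ends up in the product. C8-C6 drops to a single bond. Between N2 and C5 the drawing goes from a triple bond to a double bond, and both formal charges are gone on the right. N3-N2 is drawn as a single bond on both sides.

The product is `C[N:3]1[N:2]=[C:5](C(F)(F)F)[C@@H:8](C#N)[C@H:6]1C#N`, with a five-membered ring running N3, N2, C5, C8, C6 and back to N3. Going round that ring, N3 still has its methyl group, and N2 still has no substituent. C5 still has its trifluoromethyl group and is double-bonded to N2. C8 and C6 each bear one cyano group and one hydrogen, and both are drawn with a defined configuration. Read as neighbours in the ring, the trifluoromethyl group on C5 sits on the atom adjacent to the cyano-bearing C8, and the methyl group on N3 sits on the atom adjacent to the cyano-bearing C6.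

Energies are electronic, at B3LYP-D3(BJ)/def2-SVP in the gas phase, counted from the complex of the two partners; how far a bond has come means the share made of its change in Wiberg bond order between the path's two ends. 5.7 kcal/mol up to the saddle point, -51.2 kcal/mol from end to end of the path. At the saddle point C5-C8 measures 2.25 Å (bond order 0.27) and N3-C6 measures 2.45 Å (bond order 0.20). There the two forming bonds have come 24% of their way on the mean; in its class, 273 steps computed alike, the median is 23% and eight of ten lie between 19% and 26%: this step lies inside that span. Of these steps the half with a reaction energy of -56.0 kcal/mol or under has its saddle points at a median of 22%, the other half at 25%: in this class the bonds have come less far at the saddle points of the more downhill steps; this step is of the less downhill half. Beside two other classes computed alike, from the most downhill on, each with its median reaction energy and the median of how far the bonds have come at its saddle points: this step's class, 273 steps: -56.0 kcal/mol, 23%; a transfer of two hydrogens from formic acid to an imine, drawn as one step, 37 steps: -17.3 kcal/mol, 50%; a loss of carbon monoxide from a pyrrole-2,3-dione to an imidoylketene, 49 steps: +39.7 kcal/mol, 75%. In this step's class the bonds have come within 4 points of the class's median in eight of ten or more of the steps: so much to allow for on a next step of the class; less far the more downhill that next step is. At the more reliable ωB97M-V/def2-TZVP the median reaction energy for the loss of carbon monoxide from a pyrrole-2,3-dione to an imidoylketene would be about +31 kcal/mol in place of +39.7 kcal/mol.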